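`C=[C:4](C)[CH2:8][C:7](=O)[O:2]C`

The carbonyl carbon C7 carries a double-bonded oxygen and the methoxy oxygen O2, and the methylene carbon C8 stands next to it, between C7 and the alkene carbon C4, which bears a methyl group and a terminal methylene group: `C=[C:4](C)[CH2:8][C:7](=O)[O:2]C>>O=[C:7]=[CH2:8].C=[C:4](C)[O:2]C`. In this step, as in every member of its class, a carbon-oxygen bond forms, a carbon-carbon bond breaks, a carbon-oxygen bond breaks and a carbon-carbon single bond becomes a double bond; the members are steps that start from one molecule, all from two public data sets and recomputed here. The sorting looks at the changing bonds and at which of them share an atom, at nothing beyond in the molecule; the members hold up to 10 non-hydrogen atoms. The reactant is a methyl ester: O2 bears the methyl group of the ester, and C8 bears two hydrogens and links the ester group to the alkene. Four atoms react, C4, C8, C7 and O2, and at the saddle point they form a ring of four atoms. O2 passes from C7 to C4 in this step, and C4 gives up C8 in exchange: C7-O2 breaks, C4-O2 forms, and C8-C4 breaks. C8-C7 rises to a double bond. One molecule enters and two leave. The pair C7 and C8 leaves as the ketene `[CH2:8]=[C:7]=O`, with C7 doubly bonded to both C8 and its oxygen, and the rest leaves as the enol ether `C=[C:4](C)[O:2]C`, with C4 now carrying O2. Gas phase, electronic energies, barriers from the minimum at the reactant end of the path; the geometries come from B3LYP-D3(BJ)/def2-SVP. 96.9 kcal/mol at B3LYP/def2-SVP, 94.7 kcal/mol at B3LYP-D3(BJ)/def2-SVP: this step's barrier moves by -2.2 kcal/mol between the two. Eight of ten of the 343 steps of its class computed alike show a move between -0.8 kcal/mol and +0.4 kcal/mol, with a median of -0.1 kcal/mol: this step lies under the lower end of that span. A small median move, -0.1 kcal/mol: the allowance is what to mind; for a next step computed alike expect the barrier at B3LYP-D3(BJ)/def2-SVP within 0.7 kcal/mol of its barrier at B3LYP/def2-SVP plus the class's median: it held in eight of ten or more of these steps. This step's own two misses: 2.2 kcal/mol with nothing added, 2.1 kcal/mol with the median added (96.8 kcal/mol against 94.7 kcal/mol); the second is outside the allowance. The 343 steps counted include this step.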